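`COc1cccc([C:9](=[S:7])[O:6][c:5]2ccccc2)c1`

The bond to be made is C5-S7 and the bond to be broken is C5-O6, in the reaction `COc1cccc([C:9](=[S:7])[O:6][c:5]2ccccc2)c1>>COc1cccc([C:9]([S:7][c:5]2ccccc2)=[O:6])c1`. The step drawn here, read from left to right, is a 1,3 shift of an aryl group from oxygen to sulfur in O-aryl thiono compounds.

What is the reactant? It is a thiono ester of a benzoic acid. The central carbon C9 carries a double bond to S7, a single bond to O6 and a benzene ring. That ring has a methoxy group in the meta position relative to C9. O6 joins C9 to C5, and C5 is a carbon of an unsubstituted phenyl ring.

What stands at the reacting atoms? C5 bears O6 and its two ring neighbours. S7 is a terminal atom, bonded to C9 alone. O6 and S7 both sit on C9, and the chain C5, O6, C9, S7 links the two atoms to be joined through three bonds.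

What is new in the product? C9 is a carbonyl carbon: O6-C9 rises to a double bond, and C9-S7 drops to a single bond. S7 bridges C9 and C5. The product is a thioester with its phenyl ring on sulfur, and O6 is bonded to C9 alone.

Both barriers are electronic energies in the gas phase, counted from the reactant at its lowest located minimum, on geometries from B3LYP-D3(BJ)/def2-SVP. This step's barrier reads 42.0 kcal/mol at B3LYP-D3(BJ)/def2-SVP and 43.4 kcal/mol at ωB97M-V/def2-TZVP, a move by +1.4 kcal/mol. The moves of 253 steps computed alike in its class have the median +1.6 kcal/mol; the middle eight tenths reach from +1.0 kcal/mol to +2.2 kcal/mol: this step lies inside that span. On a next step computed alike the B3LYP-D3(BJ)/def2-SVP barrier and the class's median together estimate the barrier that ωB97M-V/def2-TZVP would give, allowance 0.6 kcal/mol: eight of ten or more of the counted steps lay inside. Before anything is added, this step's two barriers stand 1.4 kcal/mol apart; adding the median gives 43.6 kcal/mol and leaves 0.2 kcal/mol: within the allowance. The 253 steps counted include this step.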